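`CC(=O)N1[CH2:6][CH:7]=[C:4](C)[CH2:1]1`

Let us keep our eyes on one position: C4, the ring carbon that carries the group we change. Four groups go there on the board: methyl, trimethylsilyl, phenyl and methoxy. The rest of the molecule stays as it is in all four members: a five-membered ring with one nitrogen in it, an acetyl group on that nitrogen, and a carbon-carbon double bond between C7 and C4.

We write out the methyl member in full, with labels on the reacting atoms: `CC(=O)N1[CH2:6][CH:7]=[C:4](C)[CH2:1]1>>CC(=O)n1[cH:6][cH:7][c:4](C)[cH:1]1.[H][H]`. The three other members start from `CC(=O)N1CC=C([Si](C)(C)C)C1`, `CC(=O)N1CC=C(c2ccccc2)C1` and `COC1=CCN(C(C)=O)C1`, and the labels carry over to each of them.

Let us read the methyl reaction from left to right. The ring holds two methylene carbons, C1 and C6, and each is bonded to the ring nitrogen. H6-C6 breaks, C1-H1 breaks, and H6-H1 forms. Two bonds break and one forms, and they are the same three bonds in every member. Off goes dihydrogen, `[H][H]`, and what stays behind is `CC(=O)n1[cH:6][cH:7][c:4](C)[cH:1]1`, with one hydrogen left on each of C1, C6 and C7.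

The ring bonds change as well, and we need to say how we count them: bond orders are Wiberg bond orders in the IAO basis, at B3LYP-D3(BJ)/def2-SVP. As drawn, C7-C4 drops to a single bond. C6-C7 rises to a double bond, and C4-C1 rises to a double bond.

Now, where does the group stand relative to all this? C4 is bonded directly to C1, one of the two carbons that give up a hydrogen. C4 is also bonded to C7, and C7 is bonded to C6, which puts C4 two bonds from the other such carbon. The group is attached to neither of the carbons that lose a hydrogen, but it does sit on one end of the drawn double bond.

How do the four sort as drawn? The plainest handle is the atom bonded to C4. That atom is carbon in the methyl and phenyl members, silicon in the trimethylsilyl member and oxygen in the methoxy member. The phenyl member also brings a second ring, attached to C4 through one of its own carbons.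

That leaves us three open questions. How high is the climb for each group? How far have the bonds come at the saddle point, and has C1-H1, next to the group, come as far as H6-C6, two bonds from it? And which other quantity changes from member to member along with the barrier?

Before any energy goes on the board: the level is ωB97M-V/def2-TZVP//B3LYP-D3(BJ)/def2-SVP in the gas phase and the energies are given in electronic energy, unless something else is named; a barrier is counted from the reactant at its lowest located minimum. We take the groups two at a time, in the order we wrote them. In the calculation, the barrier in electronic energy above the reactant at its lowest located minimum at ωB97M-V/def2-TZVP//B3LYP-D3(BJ)/def2-SVP in the gas phase for the methyl member, 61.4 kcal/mol, is higher than that for the trimethylsilyl member, 59.8 kcal/mol. For the second pair, the calculation finds that the barrier in electronic energy above the reactant at its lowest located minimum at ωB97M-V/def2-TZVP//B3LYP-D3(BJ)/def2-SVP in the gas phase for the phenyl member, 60.7 kcal/mol, is lower than that for the methoxy member, 63.6 kcal/mol. Across the four groups we have a range of 3.8 kcal/mol between the lowest and the highest value of the barrier in electronic energy above the reactant at its lowest located minimum at ωB97M-V/def2-TZVP//B3LYP-D3(BJ)/def2-SVP in the gas phase in the series. Beside it stands a range of 3.3 kcal/mol between the lowest and the highest value of the barrier in electronic energy above the reactant at its lowest located minimum at B3LYP-D3(BJ)/def2-SVP in the gas phase in the series.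

Now the saddle point itself, with the methyl member as our example. Two carbon-hydrogen bonds are on their way out there. H6-C6 has covered 49% of the way to its product bond order at the transition state of the methyl member, and C1-H1 has covered 49% of the way to its product bond order. Then the bond between the two hydrogens: H6-H1 has covered 41% of the way to its product bond order. For the three bonds as a group, on average the three forming and breaking bonds stand at 46% of their change in bond order.

What do we see with oxygen on C4? H6-C6 has covered 50% of the way to its product bond order at the transition state of the methoxy member, and C1-H1 has covered 50% of the way to its product bond order. Then the bond between the hydrogens: H6-H1 has covered 42% of the way to its product bond order. For the same three bonds, on average the three forming and breaking bonds stand at 48% of their change in bond order.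

The silicon and phenyl cases go up beside these two. On average the three forming and breaking bonds stand at 46% of their change in bond order at the transition state of the trimethylsilyl member, and on average the three forming and breaking bonds stand at 46% of their change in bond order at the transition state of the phenyl member. Where on the path does the saddle point stand, then? In the calculation, the transition state is central in all four members.

Back to our question about the two carbons that lose hydrogen, one beside C4 and one two bonds from it. At the transition state of the methyl member, C1-H1 and H6-C6 are about equally far along, and H6-C6 and C1-H1 are about equally far along at the transition state of the trimethylsilyl member. For the remaining pair of groups, H6-C6 and C1-H1 are about equally far along at the transition state of the phenyl member, and C1-H1 and H6-C6 are about equally far along at the transition state of the methoxy member.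

How evenly do the three bonds change in each member? We find a synchronicity of 0.94 at the transition state of the methyl member and a synchronicity of 0.94 at the transition state of the trimethylsilyl member. Next to those go a synchronicity of 0.94 at the transition state of the phenyl member and a synchronicity of 0.95 at the transition state of the methoxy member.

Last on the board comes the energy of the whole change, from the reactant to the separate product molecules. Each member loses the same dihydrogen, and the products differ only in the group on C4. Computed for the four groups, in rising order of the reaction energy in electronic energy between the separate, relaxed molecules of the two sides at ωB97M-V/def2-TZVP//B3LYP-D3(BJ)/def2-SVP in the gas phase: the trimethylsilyl member, 16.2 kcal/mol; the phenyl member, 17.6 kcal/mol, and the methyl member, 18.3 kcal/mol, about the same; the methoxy member, 21.4 kcal/mol. Does the reaction energy go along with the barrier here? Among the four members, in every pair that differs in both, the lower barrier in electronic energy above the reactant at its lowest located minimum at ωB97M-V/def2-TZVP//B3LYP-D3(BJ)/def2-SVP in the gas phase goes with the lower reaction energy between the separate, relaxed molecules of the two sides.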